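I start with what is drawn. The reactant is `C=[N:5]/C(O)=[C:6](/O)[CH:3]=C`. C6 is an alkene carbon. It carries a hydroxyl group and the vinyl group, whose inner carbon is C3. The other alkene carbon carries a second hydroxyl group and N5. N5 is an imine nitrogen, doubly bonded to a terminal methylene.

Now the product, `C=[CH:3][N:5]([CH2-])C(O)=[C:6]=[OH+]`. The vinyl group sits on nitrogen. C6 keeps its oxygen, now drawn as a protonated ketene end with a positive formal charge. The methylene on N5 is drawn with a negative formal charge. I commit to the bookkeeping. C3-N5 forms. C6-C3 breaks. The vinyl group moves from carbon to nitrogen in the same step.

Which atoms take part at the saddle point? C3, C6, the carbon between C6 and N5, and N5 itself. The reacting atoms form a ring of four atoms there.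

Next I need energies, and a convention for them. Here the level is B3LYP-D3(BJ)/def2-SVP in the gas phase and the energies are given in electronic energy, unless something else is named; a barrier is counted from the minimum at the reactant end of the path.

How high is the climb for this shift? The optimised structures lead to a barrier of 86.6 kcal/mol in electronic energy above the minimum at the reactant end of the path at B3LYP-D3(BJ)/def2-SVP in the gas phase. Where does the charge-separated product lie? I find a reaction energy in electronic energy between the minima at the two ends of the path at B3LYP-D3(BJ)/def2-SVP in the gas phase that comes to 65.9 kcal/mol.

How much does the number move when the level changes? I take the level without the dispersion term next. The single points yield a barrier of 86.5 kcal/mol in electronic energy above the minimum at the reactant end of the path at B3LYP/def2-SVP//B3LYP-D3(BJ)/def2-SVP in the gas phase. Set against the geometry's own level, in electronic energy in the gas phase, the change from B3LYP-D3(BJ)/def2-SVP to B3LYP/def2-SVP//B3LYP-D3(BJ)/def2-SVP moves the barrier, counted from the minimum at the reactant end of the path, by 0.1 kcal/mol, which counts as about the same. For the product end this level has a reaction energy in electronic energy between the minima at the two ends of the path at B3LYP/def2-SVP//B3LYP-D3(BJ)/def2-SVP in the gas phase that comes to 66.2 kcal/mol.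

Then the remaining level, with another functional and another basis set. It returns a barrier of 85.6 kcal/mol in electronic energy above the minimum at the reactant end of the path at M06-2X/def2-TZVP//B3LYP-D3(BJ)/def2-SVP in the gas phase. The product end comes with a reaction energy in electronic energy between the minima at the two ends of the path at M06-2X/def2-TZVP//B3LYP-D3(BJ)/def2-SVP in the gas phase that comes to 64.9 kcal/mol. As for the shift, in electronic energy in the gas phase, the change from B3LYP-D3(BJ)/def2-SVP to M06-2X/def2-TZVP//B3LYP-D3(BJ)/def2-SVP moves the barrier, counted from the minimum at the reactant end of the path, by 1.0 kcal/mol, which counts as about the same.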